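`CO[c:3]1[cH:1][cH:8]o[cH:7]1.C[CH:4]=[O:9]>>CO[C:3]1=[CH:1][C@H:8]2O[C@@H:7]1[O:9][C@@H:4]2C`

`CO[c:3]1[cH:1][cH:8]o[cH:7]1.FC(F)(F)[CH:4]=[O:9]>>CO[C:3]1=[CH:1][C@H:8]2O[C@@H:7]1[O:9][C@@H:4]2C(F)(F)F`

One class holds both reactions shown: taken from left to right as drawn, either one is a hetero-Diels-Alder reaction of a diene with a heterodienophile.

The methyl member and the trifluoromethyl member differ in one group, the one on C4: the methyl member carries a methyl group there, the trifluoromethyl member a trifluoromethyl group. The left-hand side of each reaction holds two molecules. One is a furan with a methoxy group on C3, its ring running through C3, C1, C8, the ring oxygen and C7. The other is an aldehyde with C4 as its carbonyl carbon and O9 as its carbonyl oxygen: acetaldehyde in the methyl member, trifluoroacetaldehyde in the trifluoromethyl member. The right-hand side of each reaction holds one molecule, a bridged bicycle with C7 and C8 as its bridgeheads, linked through the ring oxygen, through C1 and C3, and through C4 and O9. Two bonds are new on the right-hand side: C8-C4 forms, and C7-O9 forms. C4-O9 drops to a single bond. In the former furan ring, C3-C7 drops to a single bond, C8-C1 drops to a single bond, and C1-C3 rises to a double bond. The varied group stands on C4 on both sides: on the left on the carbonyl carbon, on the right on a ring carbon bonded to C8 and O9.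

Two reaction energies within 1.0 kcal/mol of each other are too close to call; otherwise the more negative one is named as the lower; one definition serves both members: right-hand side less left-hand side, taken between the separate, relaxed molecules of the two sides; neither the kind of energy nor the medium changes: each number is an electronic reaction energy in the gas phase; reactants and products keep the structures optimised at B3LYP-D3(BJ)/def2-SVP, at whichever level their energy is computed.

At B3LYP-D3(BJ)/def2-SVP the reaction energy of the methyl member is 0.8 kcal/mol and that of the trifluoromethyl member -8.0 kcal/mol; the trifluoromethyl member's reaction energy is the lower of the two, by 8.8 kcal/mol.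

For the reaction energy at B3LYP-D3(BJ)/def2-TZVP the calculation returns 4.9 kcal/mol for the methyl member and -3.1 kcal/mol for the trifluoromethyl member; the trifluoromethyl member's reaction energy is the lower of the two, by 8.0 kcal/mol.

The trifluoromethyl member's reaction energy less the methyl member's equals the energy of an exchange on paper, in which the trifluoromethyl member's reaction runs forwards and the methyl member's backwards.

The shifts from B3LYP-D3(BJ)/def2-SVP to B3LYP-D3(BJ)/def2-TZVP are +4.1 kcal/mol (the methyl member) and +4.9 kcal/mol (the trifluoromethyl member); with its sign, the difference is -8.8 kcal/mol before and -8.0 kcal/mol after the change, 0.8 kcal/mol apart.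

From 530 reactions of this class 527 pairs were formed and counted: by size, reaction energies shift by 6.7 kcal/mol in the median and differences change by 0.4 kcal/mol; eight in ten differences change by no more than 1.0 kcal/mol; for the 381 pairs that can be ranked at B3LYP-D3(BJ)/def2-SVP, the ranking at B3LYP-D3(BJ)/def2-TZVP is the same in 360, reversed in 2 and too close to call in 19; this pair is part of that count.

For one more pair from the class, the difference at B3LYP-D3(BJ)/def2-TZVP can be put equal to the one at B3LYP-D3(BJ)/def2-SVP, a rule that is off by 1.0 kcal/mol or less eight times out of ten; the ranking is kept in 360 of 381 ranked pairs; single reaction energies are shifted at least twice as much, 6.7 kcal/mol against 0.4 kcal/mol in the median; the 1.0 kcal/mol reflects how the differences scatter, not how accurate either level is.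

This pair's own difference changes by 0.8 kcal/mol between the two settings, within the rule's 1.0 kcal/mol; the trifluoromethyl member stays the lower member, at B3LYP-D3(BJ)/def2-SVP and at B3LYP-D3(BJ)/def2-TZVP.

How often such an estimate holds was counted on some computed cases of the class; for further cases it may hold less often.

With the geometries unchanged, a better level, ωB97M-V/def2-TZVP, gives reaction energies of -3.6 kcal/mol for the methyl member and -12.0 kcal/mol for the trifluoromethyl member. In electronic energy the step for the methyl member is therefore downhill, not uphill.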